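`CC(C)[C:9]#[N+:3][N-:6]/[CH:1]=[N:8]/C`

I start with what hangs on the ends of the chain. C9 carries an isopropyl group and is triple-bonded to N3, which bears the formal plus charge. N6, next along, bears the formal minus charge and is bonded to C1, a carbon with one hydrogen. C1 is double-bonded to N8, and N8 carries a methyl group. I write the step down: `CC(C)[C:9]#[N+:3][N-:6]/[CH:1]=[N:8]/C>>CC(C)[c:9]1[n:8](C)[cH:1][n:6][n:3]1`. The step drawn here, read from left to right, is a ring closure of an N-imidoyl nitrile imine to a 4H-1,2,4-triazole.

I count the ring in the drawn product: C9, N3, N6, C1, N8. That makes five atoms. The isopropyl group stays on C9 and the methyl group stays on N8. One bond forms as drawn, and that bond is C9-N8.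

Now I fix the ground I stand on. The saddle point and the minima on both sides were optimised at B3LYP-D3(BJ)/def2-SVP in gas phase, and every other level is a single point on those geometries. The level is B3LYP-D3(BJ)/def2-SVP in the gas phase, the energies are given in electronic energy and a barrier is counted from the reactant at its lowest located minimum, unless something else is named.

Two questions are open. How far does the barrier to closing C9-N8 shift when I change the level and keep the geometries? And how high is that barrier at each level? I take the shifts one level at a time, basis sets and then the other functional.

Going from B3LYP-D3(BJ)/def2-SVP to B3LYP/6-31G(d)//B3LYP-D3(BJ)/def2-SVP, in electronic energy in the gas phase, moves the barrier, counted from the reactant at its lowest located minimum, by 0.5 kcal/mol: the two values count as about the same (this shift includes the effect of dropping the dispersion correction). I move on to the next level. Going from B3LYP-D3(BJ)/def2-SVP to B3LYP/def2-SVP//B3LYP-D3(BJ)/def2-SVP, in electronic energy in the gas phase, raises the barrier, counted from the reactant at its lowest located minimum, by 1.5 kcal/mol. Now I turn to the next basis set. Going from B3LYP-D3(BJ)/def2-SVP to B3LYP-D3(BJ)/def2-TZVP//B3LYP-D3(BJ)/def2-SVP, in electronic energy in the gas phase, moves the barrier, counted from the reactant at its lowest located minimum, by 0.2 kcal/mol: the two values count as about the same. One level remains. Going from B3LYP-D3(BJ)/def2-SVP to M06-2X/def2-TZVP//B3LYP-D3(BJ)/def2-SVP, in electronic energy in the gas phase, moves the barrier, counted from the reactant at its lowest located minimum, by 0.2 kcal/mol: the two values count as about the same.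

I have the shifts, so I write down the barriers themselves, in the same order. With the saddle point and the minima on both sides kept as optimised at B3LYP-D3(BJ)/def2-SVP, the barrier in electronic energy above the reactant at its lowest located minimum in the gas phase comes to 5.4 kcal/mol at B3LYP-D3(BJ)/def2-SVP, 5.9 kcal/mol at B3LYP/6-31G(d), 6.9 kcal/mol at B3LYP/def2-SVP, 5.2 kcal/mol at B3LYP-D3(BJ)/def2-TZVP and 5.6 kcal/mol at M06-2X/def2-TZVP.

Now the far end of the path. What does the closed ring come to against the open chain? I begin at the geometry's own level, and the calculation has a reaction energy of -53.9 kcal/mol in electronic energy between the reactant and the product, each at its lowest located minimum at B3LYP-D3(BJ)/def2-SVP in the gas phase. I keep the order of the levels and note a reaction energy of -52.5 kcal/mol in electronic energy between the reactant and the product, each at its lowest located minimum at B3LYP/6-31G(d)//B3LYP-D3(BJ)/def2-SVP in the gas phase. Next comes a reaction energy of -51.3 kcal/mol in electronic energy between the reactant and the product, each at its lowest located minimum at B3LYP/def2-SVP//B3LYP-D3(BJ)/def2-SVP in the gas phase. After that I write a reaction energy of -51.8 kcal/mol in electronic energy between the reactant and the product, each at its lowest located minimum at B3LYP-D3(BJ)/def2-TZVP//B3LYP-D3(BJ)/def2-SVP in the gas phase. The list closes with a reaction energy of -58.0 kcal/mol in electronic energy between the reactant and the product, each at its lowest located minimum at M06-2X/def2-TZVP//B3LYP-D3(BJ)/def2-SVP in the gas phase.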